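Take the bonds to be made and broken in `CC(C)/[CH:2]=[CH:4]/[CH:1]=[CH:9]\[CH:5]=[C:6]=O>>CC(C)[C@@H:2]1[CH:4]=[CH:1][CH:9]=[CH:5][C:6]1=O`: C6-C2 forms, and every other change is a shift of bond order along the chain. The step drawn here, read from left to right, is a six-electron ring closure of a dienylketene to a cyclohexa-2,4-dienone.

Now read the reactant from one end. What stands on C2? An isopropyl group and one hydrogen. C4-C2 is a double bond, drawn trans, with the isopropyl group on one side and C1 on the other. C4 is singly bonded to C1. C9-C1 is the next double bond, drawn cis, with C4 and C5 on the same side. C9 is singly bonded to C5, and C6-C5 is a double bond. C6 is the central carbon of the ketene unit: it holds the oxygen by a double bond and carries no hydrogen. C4, C1, C9 and C5 each carry one hydrogen.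

Which atoms meet? C2 and C6, the two ends of the carbon chain. Count along it: C2, C4, C1, C9, C5 and C6 make six carbons, so C6-C2 closes a six-membered ring.

What happens to the bonds in between? Walk along the chain. C4-C2 drops to a single bond, and C1-C4 rises to a double bond. C9-C1 drops to a single bond, and C5-C9 rises to a double bond. C6-C5 drops to a single bond. Does any bond break outright? None does: every atom of the chain stays attached to its neighbours.

Now look at the product, `CC(C)[C@@H:2]1[CH:4]=[CH:1][CH:9]=[CH:5][C:6]1=O`. C2 is now a ring carbon with four different partners: the isopropyl group, its hydrogen, C4 and C6. It is a stereocentre, drawn here in one configuration, and the reactant has none. C6 is now a ketone carbon, bonded to C2, C5 and the oxygen. The ring holds two carbon-carbon double bonds, C1-C4 and C5-C9, joined through the single bond C9-C1, and C5-C9 stands next to the ketone carbon. So at the two atoms that meet, you have the isopropyl group on C2 and the oxygen on C6, and the remaining chain carbons bear hydrogens alone.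

A bond's progress is the share made of its change in Wiberg bond order from end to end of the path; the energies, electronic, in the gas phase, at B3LYP-D3(BJ)/def2-SVP, count from the minimum at the reactant end of the path. The barrier comes to 5.9 kcal/mol, the reaction energy to -27.7 kcal/mol. At the saddle point C6-C2 measures 2.20 Å (bond order 0.29). The forming bond has come 28% of its way at the saddle point; the 94 steps of its class computed alike show a median of 28%, eight of ten between 25% and 29%: this step lies at that median. Up to a reaction energy of -28.2 kcal/mol, their median, these steps make up the more downhill half, with saddle points at a median of 27%; the other half at 28%: in this class the two halves do not part clearly; this step is of the less downhill half. Three classes computed alike, in the order of their median reaction energies, each with that median and with the median of how far the bonds have come at its saddle points: 166 steps of the kind a 1,3-dipolar cycloaddition of a nitrile ylide to an alkene: -61.9 kcal/mol, 23%; this step's own class, 94 steps: -28.2 kcal/mol, 28%; 152 steps of the kind a [1,5]-sigmatropic shift of a silyl group around a cyclopentadiene ring: +1.4 kcal/mol, 51%. At the more reliable ωB97M-V/def2-TZVP the median reaction energy for the 1,3-dipolar cycloaddition of a nitrile ylide to an alkene would be about -70 kcal/mol in place of -61.9 kcal/mol.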